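`Fc1ccc([CH2:3]/[CH:5]=[CH:10]\[CH:9]=[CH:4]/[CH:1]=[CH2:2])cc1`

The question is which bonds change in the step below and how high its barrier is. As drawn, C3 carries a para-fluorophenyl ring and two hydrogens, one of them the named H3, and its other neighbour, C5, starts an unbranched carbon chain that ends at C2. The reaction is `Fc1ccc([CH2:3]/[CH:5]=[CH:10]\[CH:9]=[CH:4]/[CH:1]=[CH2:2])cc1>>Fc1ccc(/[CH:3]=[CH:5]/[CH:10]=[CH:9]\[CH:4]=[CH:1]/[CH3:2])cc1`. The step drawn here, read from left to right, is a [1,7]-sigmatropic hydrogen shift.

The reactant is an open-chain triene. Its three double bonds, C5-C10, C9-C4 and C1-C2, alternate with the single bonds C10-C9 and C4-C1. The saturated carbon C3 stands at one end of this array, joined to the ring and to C5. C5-C10 and C9-C4 are drawn cis, with the chain continuing on the same side of each. C2, at the other end, is a terminal methylene carbon with two hydrogens, bonded to C1 as its one carbon neighbour. The fluorine sits on the ring, para to C3, and no bond of the ring changes.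

H3-C3 breaks and H3-C2 forms. These are the one bond to hydrogen lost and the one gained, and no carbon-carbon bond breaks or forms. C3-C5, C10-C9 and C4-C1 each rise to a double bond, while C5-C10, C9-C4 and C1-C2 each drop to a single bond. In the product, C2 is a methyl carbon that bears the former H3, and C3 bears the ring and one hydrogen. The new C3-C5 double bond is drawn trans, with the ring and C10 on opposite sides, and the new C10-C9 and C4-C1 double bonds are drawn cis.

Gas phase, electronic energies, barriers from the reactant at its lowest located minimum; the geometries come from B3LYP-D3(BJ)/def2-SVP. 20.8 kcal/mol at B3LYP/def2-SVP, 18.2 kcal/mol at B3LYP-D3(BJ)/def2-SVP: this step's barrier moves by -2.6 kcal/mol between the two. Over 151 steps of the class, computed alike, that change has a median of -2.3 kcal/mol; its middle eight tenths run from -5.0 kcal/mol to -0.9 kcal/mol: this step lies inside that span. The barrier at B3LYP/def2-SVP with the class's median added came within 2.7 kcal/mol of the barrier at B3LYP-D3(BJ)/def2-SVP in eight of ten or more of these steps: allow for as much on a next step of the class. For this step the sum is 18.5 kcal/mol and the barrier at B3LYP-D3(BJ)/def2-SVP 18.2 kcal/mol: 0.3 kcal/mol apart, within the allowance. With the geometries unchanged, a better level, ωB97M-V/def2-TZVP, gives this step a barrier of 25.2 kcal/mol.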